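`C(C)(S([N:5]1[CH2:7][CH2:1][CH2:6][C@@:4]([CH2:3]1)([CH2:2]S(c1ccc(cc1)NCC#CC)(=O)=O)[C:8](=O)NO)(=O)=O)C`

Begin at C4, the ring carbon that carries both substituents. C2 is a methylene that leads to a sulfonyl group and on to a benzene ring, and opposite the sulfonyl on that benzene ring you find a nitrogen with a butynyl arm. C8 is the carbonyl carbon of a hydroxamic acid, its nitrogen bearing a hydroxyl group. Step from C4 through the ring methylene C3 and you reach N5, which carries an isopropylsulfonyl group. Here is the whole molecule: `C(C)(S([N:5]1[CH2:7][CH2:1][CH2:6][C@@:4]([CH2:3]1)([CH2:2]S(c1ccc(cc1)NCC#CC)(=O)=O)[C:8](=O)NO)(=O)=O)C`. Both geometries and energies were taken from OrbMol v2, which is a neural network potential. Now follow the ring with your finger: C4-C3-N5-C7-C1-C6, and from C6 back to C4. C7, C1 and C6 are plain methylenes with nothing attached, while all the substituents hang on C4 and N5, with C3 between them. Those ring atoms are the ones that move, and the groups on C4 and N5 ride along with them. The step is a piperidine ring moving out of its chair. The drawing gives you atoms and bonds, and it leaves the shape open, along with the cost of changing it. Which chair do you start from? The chair is the one in which C2 on C4 is equatorial and C8 on C4 is axial. Where does the ring go from there? From the chair the ring moves to a twist-boat. What happens at the ring nitrogen, the atom carrying the sulfonyl group? The angle sum at N5 goes from about 345° in the chair to 356° at the top and to about 355° in the twist-boat. And how deep is the pucker at each stage? At the top the total pucker of the ring comes to 0.55 Å; it is 0.58 Å in the chair and 0.75 Å in the twist-boat. The potential was trained to match ωB97M-V with def2-TZVPD. Now turn to the cost of the motion: what does the climb to the top take? Barriers start from the starting minimum, in gas-phase electronic energy. The ring has to cross an 8.9 kcal/mol barrier. The path was followed from a single initial conformer. And where does the ring end up? Counted from the start, the final form is 5.3 kcal/mol higher. Once there, the twist-boat sits behind a return barrier of 3.6 kcal/mol. Keep in mind what the starting chair stands for. A chair with an axial group need not be the lower of the ring's two chairs. The inverted chair lies beyond this step and was left out.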